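Take `c1ccc([C:9]#[N+:7][S-:8])cc1.CO[C:2]#[CH:4]>>CO[c:2]1[s:8][n:7][c:9](-c2ccccc2)[cH:4]1`: are C9-C4 and S8-C2 the bonds you have to make, and does any bond have to break? The step drawn here, read from left to right, is a 1,3-dipolar cycloaddition of a nitrile sulfide to an alkyne. Yes, C9-C4 and S8-C2 are the two bonds that form, and you will find no bond that breaks: every pair of atoms bonded on the left is still bonded on the right.

What do you start from? On the left stands `[S-:8][N+:7]#[C:9]c1ccccc1`, benzonitrile sulfide. Read it from the phenyl group: that group is attached to C9, C9 has a triple bond to N7, N7 carries the formal positive charge, and N7 is bonded to S8, which carries the formal negative charge and has no further partner. The chain of three reacting atoms therefore ends in C9 on one side and S8 on the other.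

And the second molecule? It is `[CH:4]#[C:2]OC`, methoxyacetylene. Its triple bond joins C2 and C4. C2 bears the methoxy oxygen, and C4 bears the one hydrogen of the alkyne.

Which end meets which? C9 bonds to C4, the carbon with the hydrogen, and S8 bonds to C2, the carbon with the oxygen.

What becomes of the two triple bonds? C9-N7 and C4-C2 both stay in place as links of a ring, and neither is drawn as a triple bond in the product.

That product is `CO[c:2]1[cH:4][c:9](-c2ccccc2)[n:7][s:8]1`. What is new in it is a five-membered ring, an isothiazole, made up of S8, N7, C9, C4 and C2 and drawn with no formal charges. The phenyl group remains on C9, the methoxy group on C2 and the hydrogen on C4.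

In this class two molecules meet at the saddle point; level, geometries and harmonic frequencies: B3LYP-D3(BJ)/def2-SVP, gas phase; both barriers count from the separated molecules. Added here is the change in zero-point energy, the energy that a molecule's vibrations keep even at absolute zero. A correction of +0.3 kcal/mol leads from 8.0 kcal/mol in electronic energy to 8.3 kcal/mol with zero-point energy. 337 reactions of the class are counted: their median correction is +0.5 kcal/mol, and four of five run from +0.3 kcal/mol to +0.8 kcal/mol. Adding 0.5 kcal/mol to the electronic barrier of each of these reactions gave the one with zero-point energy to within 0.3 kcal/mol in at least four cases in five: the margin to keep. 8.0 kcal/mol plus 0.5 kcal/mol makes 8.5 kcal/mol; computed: 8.3 kcal/mol; the gap, 0.2 kcal/mol, lies inside the margin.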